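`CO[CH:8]=[C:3]=O.CC(C)(C)OC[CH:9]=[O:1]>>CO[C@@H:8]1[C:3](=O)[O:1][C@H:9]1COC(C)(C)C`

`CO[CH:8]=[C:3]=O.COC(=O)OC[CH:9]=[O:1]>>COC(=O)OC[C@@H:9]1[C@@H:8](OC)[C:3](=O)[O:1]1`

Each of the two reactions drawn here, read from left to right, is a [2+2] cycloaddition of a ketene with a carbonyl compound to a beta-lactone.

The single change between the two structures lies in the aldehyde: on its methylene carbon the tert-butoxy member carries a tert-butoxy group, the methoxycarbonyloxy member a methoxycarbonyloxy group. The other partner is the same in both reactions: methoxyketene, in which C8 bears the methoxy group and a hydrogen and is double-bonded to C3, the ketene carbon that also holds the terminal oxygen. In each aldehyde, C9 is the carbonyl carbon and O1 its oxygen, and C9 bears a hydrogen and the methylene carbon. Two bonds form in both reactions, C8-C9 and C3-O1. C8-C3 drops to a single bond, and C9-O1 drops to a single bond. The changed group stands on the methylene carbon next to C9, so its attached oxygen lies two bonds from C9, an atom where a new bond forms; the group sits on no atom of the new ring. Each product is a beta-lactone, a four-membered ring of three carbons and one oxygen. In that ring C3 keeps its terminal oxygen as a carbonyl group and is bonded to O1, C8 keeps the methoxy group, and C9 keeps the methylene carbon with the changed group.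

The barriers are told at B3LYP-D3(BJ)/def2-SVP, in the gas phase, all of them; both kinds of energy rest on the geometries computed at B3LYP-D3(BJ)/def2-SVP, and the harmonic frequencies are computed there too; two barriers that lie 1.0 kcal/mol or less apart count as too close to call; a barrier means, for both members, the height above the separated molecules; the free energies are for 298.15 K, each molecule taken as an ideal gas at 1 atm; two freely moving molecules have become one body at the saddle point, which trades translation and rotation for vibration, and the free energy counts this trade where the electronic energy does not.

In electronic energy the barrier is 7.5 kcal/mol for the tert-butoxy member and 7.4 kcal/mol for the methoxycarbonyloxy member; the gap, 0.1 kcal/mol, is too close to call.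

In free energy one finds a barrier of 21.1 kcal/mol for the tert-butoxy member and of 22.4 kcal/mol for the methoxycarbonyloxy member; between the two lies a gap of 1.3 kcal/mol, the tert-butoxy member being the lower.

The tert-butoxy member's barrier moves by +13.6 kcal/mol from electronic energy to free energy, the methoxycarbonyloxy member's by +15.0 kcal/mol: the gap (the methoxycarbonyloxy member's barrier less the tert-butoxy member's) goes from -0.1 kcal/mol to +1.3 kcal/mol and so moves by 1.4 kcal/mol.

Taking the counted pairs of the class together, 461 pairs of 357 reactions, 14.1 kcal/mol is the median size of a barrier's move and 0.3 kcal/mol that of a gap's; eight of ten gaps move by 0.8 kcal/mol or less; of the 338 pairs whose gap is called in electronic energy, the order is kept in free energy by 325, turned round by none and too close to call for 13; this pair is one of those counted.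

If a further pair of this class is in question, the gap in electronic energy stands for the gap in free energy, give or take 0.8 kcal/mol in eight cases of ten; a single barrier is another matter: its median move, 14.1 kcal/mol, is at least twice the gap's, 0.3 kcal/mol; the 0.8 kcal/mol comes from the spread of the gaps' moves and holds nothing of the error of the harmonic treatment.

This pair's own move of the gap, 1.4 kcal/mol, lies beyond the 0.8 kcal/mol of eight in ten; and an order that cannot be called in electronic energy is called in free energy: the lower barrier is the tert-butoxy member's.

How often such an estimate holds was counted on some computed cases of the class; for further cases it may hold less often.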